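Which bonds change in the step `C[CH:7]([C:4](N)=[O:2])[C:3](N)=O>>C/[CH:7]=[C:4](/N)[O:2][C:3](N)=O`, and how high is its barrier? The reactant, `C[CH:7]([C:4](N)=[O:2])[C:3](N)=O`, is methylmalonamide. Its central carbon C7 bears a methyl group, one hydrogen and two amide carbons, C3 and C4. Each of these amide carbons carries an amino group and a doubly bonded oxygen; the oxygen on C4 is O2, and the oxygen on C3 has no label. A class means here the same pattern of bonds that form, break or change their order, between the same elements; its members are steps of two public data sets, computed anew. The step is an isomerisation of one neutral molecule: no formal charge appears on either side, and nothing joins or leaves. The amide carbon C3 changes partner, from C7 to O2, the oxygen of the other amide group. C7-C3 breaks and C3-O2 forms. C7-C4 rises to a double bond, and C4-O2 drops to a single bond. These four bonds link three carbons and one oxygen, and at the saddle point C7, C4, O2 and C3 form a ring of four atoms, linked in that sequence. No bond of the methyl group, of the two amino groups or of the oxygen on C3 changes, and no hydrogen shifts between atoms. New in the product, `C/[CH:7]=[C:4](/N)[O:2][C:3](N)=O`, are the carbon-carbon double bond and the oxygen bridge: C7 now bears the methyl group and its hydrogen at one end of that double bond, C4 bears an amino group and O2 at the other end, and C3, with its amino group and doubly bonded oxygen, sits on O2 as a carbamate group. On geometries from B3LYP-D3(BJ)/def2-SVP throughout: electronic energies in the gas phase, with barriers from the minimum at the reactant end of the path. This step's barrier is 70.6 kcal/mol at M06-2X/def2-TZVP and 70.5 kcal/mol at ωB97M-V/def2-TZVP: it moves by -0.1 kcal/mol. In its class, 241 steps computed alike, the same change comes to -0.4 kcal/mol in the median and to between -1.3 kcal/mol and +0.7 kcal/mol in eight of ten: this step lies inside that span. A small median move, -0.4 kcal/mol: what counts on a next step of this class computed alike is the allowance, 1.1 kcal/mol around the barrier at M06-2X/def2-TZVP with the median added: it held in eight of ten or more of these steps. For this step too the sum came within the allowance: 70.2 kcal/mol, 0.3 kcal/mol from its barrier at ωB97M-V/def2-TZVP; with nothing added the two barriers lie 0.1 kcal/mol apart; this step is itself among the 241 steps counted.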